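`Oc1c(=O)c(c(O)c(cc1)-c1ccc([CH:5]=[O:9])cc1)O.[N:8]1(/[CH:4]=[CH:7]/C)[C@@H](CCC1)[C:11]([OH:6])=O`

At the saddle point of this step, does the hydrogen H6 sit nearer O6 or nearer O9?

The step, with labels on the reacting atoms, is `Oc1c(=O)c(c(O)c(cc1)-c1ccc([CH:5]=[O:9])cc1)O.[N:8]1(/[CH:4]=[CH:7]/C)[C@@H](CCC1)[C:11]([OH:6])=O>>[C:11]([O-:6])(=O)[C@H]1/[N+:8](=[CH:4]/[C@H:7]([C@H:5](c2ccc(-c3c(c(c(c(O)cc3)=O)O)O)cc2)[OH:9])C)CCC1`. 

What happens here is an addition of a proline enamine to an aldehyde.

What do the two reactants bring? The substrate is an aldehyde. Its benzene ring carries, para to the aldehyde group, a seven-membered ring with one carbonyl oxygen and three hydroxyl groups. The propanal proline enamine holds a five-membered ring with one nitrogen, and a carboxylic acid group stands on the ring carbon next to that nitrogen.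

Which atoms react? In the substrate, C5 is double-bonded to O9, and it carries the benzene ring and one hydrogen. In the enamine, N8 carries C4, C4 is double-bonded to C7, and C7 bears a methyl group. The acid group holds H6 on its oxygen O6, bonded to C11.

Which bonds change as drawn? Two bonds form, C5-C7 and O9-H6, and one breaks, H6-O6. C4-C7 becomes single, N8-C4 turns into a double bond, and O9-C5 becomes single. The product has a formal positive charge on N8 and a formal negative charge on O6. Does the hydrogen shift belong to the same saddle point as the new carbon-carbon bond? The drawn step says yes, and the open matter is how far each bond has come there.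

How long is the new carbon-carbon bond at the transition state? The transition state has C5-C7 at 1.91 Å in the transition state, against C5-C7 at 1.57 Å at the path's product end.

And where is H6? H6-O6 in the transition structure, 1.09 Å, is shorter than O9-H6, 1.35 Å. For comparison, the reactant has H6-O6 of length 0.98 Å at the reactant end of the path, and the product has O9-H6 of length 0.99 Å at the end of the path.

What do the bonds themselves look like in that picture? Here the bond orders are of Wiberg's kind, computed with GFN2-xTB. The three drawn changes show C5-C7 with a bond order of 0.48 in the transition state, O9-H6 with a bond order of 0.26 and H6-O6 with a bond order of 0.57. In the enamine unit the saddle point has C4-C7 with a bond order of 1.30 and N8-C4 with a bond order of 1.46. The carbon-oxygen bonds of the step show O9-C5 with a bond order of 1.35 and O6-C11 with a bond order of 1.27.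

How high is the climb, and where does the step come out? For the energies, the zero is the separate molecules, with gas-phase free energy (1 atm, 298 K, low modes treated after Grimme), where nothing else is named. 

Both geometries and energies are those of the neural network potential OrbMol v2.

The computation gives a barrier of 19.3 kcal/mol. For the product side, it has a 10.2 kcal/mol reaction energy between the separate, relaxed molecules of the two sides. The barrier is that of a single starting conformer. The potential mimics ωB97M-V with def2-TZVPD. The energy of the saddle point was lowered by three tenths of a kcal/mol, to agree with DFT on steps of this kind.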